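`C=C/[CH:5]=[N+:1](/C)[CH2-:7].[CH:8]#[CH:2]>>C=C[C@@H:5]1[N:1](C)[CH2:7][CH:2]=[CH:8]1`

`C/[N+:1]([CH2-:7])=[CH:5]/[C:4](C)=O.[CH:8]#[CH:2]>>C[N:1]1[CH2:7][CH:2]=[CH:8][C@@H:5]1[C:4](C)=O`

The pair shown is made of two reactions of a single class: from left to right as drawn, a 1,3-dipolar cycloaddition of an azomethine ylide to an alkyne each time.

In both the vinyl member and the acetyl member, the left-hand side holds two molecules, an azomethine ylide and the alkyne, and the right-hand side holds one. In the ylide, N1 bears a methyl group and a formal positive charge, and is bonded to C5 and to C7, a methylene end with a formal negative charge. The carbons of the alkyne are C8 and C2. The right-hand side has a five-membered ring of N1, C7, C2, C8 and C5, uncharged as drawn. Two bonds form, C5-C8 and C7-C2. C8-C2, triple on the left-hand side, is double on the right-hand side, and C5-N1, double on the left-hand side, drops to a single bond. The one group changed is the one on C5: the vinyl group in the vinyl member, the acetyl group in the acetyl member. On both sides of each reaction it sits directly on C5, an atom whose bonds change.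

The same structures, optimised at B3LYP-D3(BJ)/def2-SVP, are used for both kinds of energy, and the harmonic frequencies come from that level; one definition serves both members: right-hand side less left-hand side, taken between the separate, relaxed molecules of the two sides; only the kind of energy changes; level and medium stay B3LYP-D3(BJ)/def2-SVP and the gas phase; two reaction energies within 1.0 kcal/mol of each other are too close to call; otherwise the more negative one is named as the lower; the conditions behind a free energy are an ideal gas at 1 atm for each molecule, and 298.15 K; a product that is one molecule has less free motion than the two reactants had, and only the free energy counts that loss of entropy.

In electronic energy, -78.6 kcal/mol is computed as the reaction energy of the vinyl member, -69.7 kcal/mol as that of the acetyl member: a difference of 8.9 kcal/mol, and the vinyl member lies lower.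

The vinyl member's reaction energy in free energy amounts to -62.0 kcal/mol, the acetyl member's to -54.6 kcal/mol, so that the vinyl member lies 7.4 kcal/mol lower.

The acetyl member's reaction energy less the vinyl member's equals the energy of an exchange on paper, in which the acetyl member's reaction runs forwards and the vinyl member's backwards.

On going from electronic energy to free energy the reaction energy of the vinyl member shifts by +16.6 kcal/mol, the one of the acetyl member by +15.1 kcal/mol: the difference goes from +8.9 kcal/mol to +7.4 kcal/mol, a change of 1.5 kcal/mol.

The count for this class covers 545 pairs built from 374 reactions: the median shift of a reaction energy is 17.7 kcal/mol in size, the median change of a difference 0.7 kcal/mol; eight in ten differences change by 1.6 kcal/mol or less; for the 468 pairs that can be ranked in electronic energy, the ranking in free energy is the same in 429, reversed in none and too close to call in 39; this pair is part of that count.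

If the pair is a new one of this class, the difference in electronic energy serves as the estimate in free energy, to within 1.6 kcal/mol eight times out of ten; of the 468 ranked pairs the ranking survives in 429; one reaction energy alone shifts by 17.7 kcal/mol in the median, at least double the 0.7 kcal/mol of a difference; the accuracy of the harmonic treatment is not what these counts test.

This pair's own difference changes by 1.5 kcal/mol between the two settings, within the rule's 1.6 kcal/mol; in electronic energy as in free energy, the lower reaction energy belongs to the vinyl member.

How often such an estimate holds was counted on some computed cases of the class; for further cases it may hold less often.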